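Which bonds have to change in the step `C[S@:6]([CH2:5][CH3:2])=[N:7]S(=O)(=O)CC#N>>[CH2:2]=[CH2:5].C[S:6][NH:7]S(=O)(=O)CC#N`, and what stands on each side of it? H2-N7 has to be made, and H2-C2 and C5-S6 have to be broken: one new bond and two lost. The step drawn here, read from left to right, is a syn elimination of a sulfilimine over five centres, the nitrogen taking the beta hydrogen, giving an alkene and a sulfenamide. The left side is one neutral molecule, a sulfilimine. Its sulfur, S6, is a stereocentre as drawn; it bears a methyl group and an ethyl group, the latter bound through C5, and it has a double bond to the nitrogen N7. N7 carries no hydrogen on this side, and its other bond goes to a sulfonyl group that bears a cyanomethyl group. C5 is the methylene carbon of the ethyl group, and C2 is its methyl end, with H2 as one of three hydrogens there. The right side holds two molecules. One is ethylene, made of C2 and C5 with their remaining hydrogens: H2-C2 and C5-S6 are lost, and C2-C5 rises to a double bond. The other is the sulfenamide, where the new bond H2-N7 stands at the nitrogen. In this molecule the sulfur-nitrogen bond is drawn single, and S6 has no stereo mark. No atom on either side is drawn with a formal charge. Energies, geometries and harmonic frequencies alike come from B3LYP-D3(BJ)/def2-SVP, gas phase; in this class one molecule becomes two; a reaction energy here is the product side's energy less the reactant side's, taken between the separate, relaxed molecules of the two sides; free energies are for ideal gases at 298.15 K, each species at 1 atm. The electronic reaction energy of this step, 4.7 kcal/mol, becomes -9.7 kcal/mol in free energy: the correction amounts to -14.4 kcal/mol. The entropy term alone comes to -12.2 kcal/mol: two molecules move and turn freely where one did, and what was vibration is now free motion; zero-point energy and thermal enthalpy make up the other -2.2 kcal/mol of the correction. Class aside, over 8,144 computed steps in which one molecule becomes two, none larger than 24 non-hydrogen atoms, the middle one of the corrections is -15.1 kcal/mol; four in five stay between -17.1 kcal/mol and -13.3 kcal/mol; where no class is known, take 15.1 kcal/mol off the electronic reaction energy and keep a margin of 2.0 kcal/mol. That margin comes from the steps counted, most of which lose a small molecule, and does not hold for every class: many steps that split a molecule take off about 18 kcal/mol. -14.2 kcal/mol is the median correction of 39 counted steps of this one class; four in five of them lie from -15.4 kcal/mol to -13.5 kcal/mol; the step told here stands inside that range. With the class known, take 14.2 kcal/mol off a further step's electronic reaction energy to get the one in free energy, with a margin of 1.2 kcal/mol, that range's farthest reach from its median; the margins told here describe the correction's spread, not the reaction energy's accuracy. Here the rule by the count of molecules yields -10.4 kcal/mol and the calculation -9.7 kcal/mol: a gap of 0.7 kcal/mol, inside that rule's margin of 2.0 kcal/mol. The class's rule, worked likewise: 4.7 kcal/mol less 14.2 kcal/mol gives -9.5 kcal/mol, 0.2 kcal/mol from the computed -9.7 kcal/mol, inside the class's margin of 1.2 kcal/mol; on this step the class's rule is the closer of the two.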